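The forecaster's first thought on seeing the structures went to the two ends of the carbon-nitrogen-sulfur chain on the left and to the alkyne carbons beside it: `CCc1cccc([C:3]#[N+:6][S-:5])c1.N#C[C:1]#[C:4]C#N>>CCc1cccc(-[c:3]2[n:6][s:5][c:4](C#N)[c:1]2C#N)c1`. The step drawn here, read from left to right, is a 1,3-dipolar cycloaddition of a nitrile sulfide to an alkyne. Partner A is `CCc1cccc([C:3]#[N+:6][S-:5])c1`, which bears C3, S5 and N6, and partner B is `N#C[C:1]#[C:4]C#N`, which bears C1 and C4. The drawing settles this much: C3 bonds to C1, S5 bonds to C4, and a five-membered ring closes around N6.

What has to be known next is how hard that closure is, and the structures alone can only suggest it. The forecaster reasoned that the two cyano groups should make the alkyne strongly electron poor. It mistook the aryl-bearing C3 for the nucleophilic end of partner A, which in a nitrile sulfide is the sulfur. The forecaster concluded that the main orbital pairing should run from the highest occupied orbital of partner A to the lowest unoccupied orbital of partner B, and that this pairing should lower the barrier. How tight should each contact be at the saddle point? It reasoned that C3-C1 should be the tighter contact, being the better orbital match on its mistaken view of the nucleophilic end, and involving the smaller atom. The forecaster reasoned that a larger sulfur atom should form intrinsically longer bonds, so S5-C4 should stay the longer contact. And where on the path should the saddle point sit? The forecaster argued that a strongly exothermic ring closure should make the transition state early, with both bonds still long against their final values.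

Each of these claims needs a number, and every number needs a convention. One comes at the start: what follows is electronic energy at ωB97M-V/def2-TZVP on geometries from B3LYP-D3(BJ)/def2-SVP in the gas phase wherever nothing else is named, with each barrier counted from the complex of the two partners. How high is the climb? The calculation arrives at a barrier in electronic energy above the complex of the two partners at ωB97M-V/def2-TZVP//B3LYP-D3(BJ)/def2-SVP in the gas phase that comes to 8.4 kcal/mol. The blind forecast of 9.0 kcal/mol for the barrier in electronic energy above the complex of the two partners at ωB97M-V/def2-TZVP//B3LYP-D3(BJ)/def2-SVP in the gas phase came out 0.6 kcal/mol too high, which counts as a hit.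

What separates the two ends of the path? Between them the calculation places a reaction energy in electronic energy between the minima at the two ends of the path at ωB97M-V/def2-TZVP//B3LYP-D3(BJ)/def2-SVP in the gas phase that comes to -82.3 kcal/mol. And what does the saddle point cost each molecule? The electronic distortion energy of partner B at B3LYP-D3(BJ)/def2-SVP in the gas phase, 13.5 kcal/mol, is larger than that of partner A, 10.5 kcal/mol. Opposite those costs stands an electronic interaction energy of -24.2 kcal/mol between the two distorted partners at the transition state at B3LYP-D3(BJ)/def2-SVP in the gas phase.

Before any charge or bond order can be read, its meaning has to be fixed: the charges are IAO charges and the bond orders are of Wiberg's kind, in the IAO basis, at B3LYP-D3(BJ)/def2-SVP. Which pair of orbitals lies closer across the two partners? The gap from the HOMO of partner A to the LUMO of partner B at B3LYP-D3(BJ)/def2-SVP, 2.3 eV, is smaller than the gap from the HOMO of partner B to the LUMO of partner A at B3LYP-D3(BJ)/def2-SVP, 7.2 eV. Which way has charge moved at the saddle point? Partner A has given up 0.30 e of charge at the transition state, and partner B has taken up 0.30 e of charge at the transition state. What of the sulfur atom itself? S5 carries a charge of -0.07 e on S5 at the reactant end of the path and a charge of 0.15 e on S5 at the transition state. And the carbon it is bonding to? C4 carries a charge of 0.03 e on C4 at the reactant end of the path and a charge of -0.04 e on C4 at the transition state.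

Does the path pause anywhere? Along the path the bonds change in one stage.

That leaves the geometry of the saddle point, one bond at a time. One new bond shows C3-C1 at 1.45 Å at the product end of the path and C3-C1 at 2.46 Å at the transition state. The forecast of 2.25 Å for C3-C1 came out 0.21 Å too short. The other new bond shows S5-C4 at 1.73 Å at the product end of the path and S5-C4 at 2.47 Å at the transition state. The forecast of 2.55 Å for S5-C4 came out 0.08 Å too long, which counts as a hit.

How far have the bonds come by then? The new bonds carry a C3-C1 bond order of 0.18 and an S5-C4 bond order of 0.32. The old multiple bonds carry a C3-N6 bond order of 2.21 and a C1-C4 bond order of 2.24. C3-C1 stands at 15% of its change in bond order, and S5-C4 stands at 25% of its change in bond order. The two forming bonds have made 20% of their change in bond order on average. The blind forecast that the transition state would be early holds: the transition state is early.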